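`[F:6][C:7][F:4].CC(C)C(C)(C)[C:3]#[CH:9]`

Which bonds between C7, C3 and C9 have to be made and broken in `[F:6][C:7][F:4].CC(C)C(C)(C)[C:3]#[CH:9]>>CC(C)C(C)(C)[C:3]1=[CH:9][C@@:7]1([F:6])[F:4]`?

As drawn, from left to right, this step is an addition of a singlet carbene to an alkyne (a cyclopropene forms).

Two bonds form, C7-C9 and C7-C3, and both start at C7 of the carbene. The drawing shows no bond that breaks outright; C3-C9 is a triple bond on the left and a double bond on the right.

What are the two molecules on the left? The carbene is difluorocarbene: C7 carries F6 and F4, holds two bonds and bears no formal charge. The alkyne has C9 at its end, bearing one hydrogen. C3 bears a quaternary carbon, and that carbon carries two methyl groups and an isopropyl group.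

What is new in the product? It is `CC(C)C(C)(C)[C:3]1=[CH:9][C:7]1([F:6])[F:4]`, with a three-membered ring of C3, C9 and C7, in which C7 now bears F6 and F4 and has four bonds.

On geometries from B3LYP-D3(BJ)/def2-SVP throughout: electronic energies in the gas phase, with barriers from the separated molecules.

+2.9 kcal/mol: by so much this step's barrier moves from B3LYP-D3(BJ)/def2-SVP, 5.5 kcal/mol, to B3LYP-D3(BJ)/def2-TZVP, 8.4 kcal/mol.

Eight of ten of the 82 steps of its class computed alike show a move between +2.0 kcal/mol and +3.5 kcal/mol, with a median of +2.9 kcal/mol: this step lies inside that span.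

Take the barrier at B3LYP-D3(BJ)/def2-SVP of a next step computed alike and add the median of its class; the barrier at B3LYP-D3(BJ)/def2-TZVP should lie within 0.9 kcal/mol of that: it held in eight of ten or more of these steps.

With nothing added this step's barriers at B3LYP-D3(BJ)/def2-SVP and at B3LYP-D3(BJ)/def2-TZVP lie 2.9 kcal/mol apart; once the median is added the distance is 0.0 kcal/mol (the sum: 8.4 kcal/mol): within the allowance.

This step belongs to the 82 steps counted.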